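`C[C:1](C=O)([CH3:2])[N+:4](C)(C)[O-:8]>>C[C:1](C=O)=[CH2:2].C[N:4](C)[OH:8]`

`CC(=O)[C:1](C)([CH3:2])[N+:4](C)(C)[O-:8]>>CC(=O)[C:1](C)=[CH2:2].C[N:4](C)[OH:8]`

The two reactions drawn here belong to one class: read from left to right, each is a Cope elimination.

What stays the same in both: the whole reacting core. In each reactant, C1 has four non-hydrogen neighbours: a plain methyl group, a second methyl group whose carbon is C2, the nitrogen N4, and a carbonyl carbon. N4 carries a positive formal charge, two methyl groups and O8, and O8 carries a negative formal charge. For both the formyl member and the acetyl member, the bond H2-O8 forms, while H2-C2 and C1-N4 break. C2-C1 rises to a double bond. So H2 moves from C2 to O8, and the nitrogen leaves C1.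

The one thing changed is the carbonyl group on C1. The formyl member has a formyl group there, with a hydrogen on the carbonyl carbon; the acetyl member has an acetyl group, with a methyl group on that carbon. Note for later: the group sits directly on C1, an atom that both loses a bond and gains double-bond character, and the varied hydrogen or methyl stands two bonds from C1. The carbonyl group is carried through intact. Products: the formyl member gives an unsaturated aldehyde and the acetyl member an unsaturated ketone, each with a methylene end at C2. Both also give dimethylhydroxylamine, with the former H2 on O8.

A barrier means, for both members, the height above the reactant at its lowest located minimum; one set of geometries, from B3LYP-D3(BJ)/def2-SVP, serves both kinds of energy, and the harmonic frequencies come from there too; a gap is called only where it is larger than 1.0 kcal/mol; every barrier below is computed at B3LYP-D3(BJ)/def2-SVP in the gas phase; a free energy here means 298.15 K and an ideal gas at 1 atm for every molecule.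

In electronic energy the calculation gives 9.6 kcal/mol for the formyl member and 11.7 kcal/mol for the acetyl member; the formyl member's is the lower by 2.1 kcal/mol.

For the formyl member the barrier in free energy is 5.8 kcal/mol, for the acetyl member it is 7.8 kcal/mol; between the two lies a gap of 2.0 kcal/mol, the formyl member being the lower.

With the change of the kind of energy the formyl member's barrier moves by -3.8 kcal/mol and the acetyl member's by -3.9 kcal/mol; with its sign, as the acetyl member's barrier less the formyl member's, the gap reads +2.1 kcal/mol and then +2.0 kcal/mol: a move of 0.1 kcal/mol.

Across 65 counted pairs of 82 reactions in this class, a barrier's move has a median size of 4.5 kcal/mol, a gap's move one of 0.9 kcal/mol, and eight of ten gaps move by no more than 1.5 kcal/mol; taken over the 57 pairs whose gap is called in electronic energy: the same order in free energy in 46, the other order in none, too close to call in 11; the class's count takes in this pair too.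

If a further pair of this class is in question, carry the gap over from electronic energy to free energy unchanged and allow 1.5 kcal/mol, which covers eight cases of ten; the barriers themselves move at least twice as far: 4.5 kcal/mol in the median against 0.9 kcal/mol; what is counted is what the change of the kind of energy does to a pair's gap, not the error of the harmonic treatment.

The gap of this pair moves by 0.1 kcal/mol, which lies within the 1.5 kcal/mol that covers eight cases of ten; the order of the two holds, with the formyl member the lower in electronic energy as in free energy.

How often such an estimate holds was counted on some computed cases of the class; for further cases it may hold less often.

Outside that comparison, on the same geometries, the more reliable ωB97M-V/def2-TZVP gives electronic barriers of 24.0 kcal/mol for the formyl member and 23.7 kcal/mol for the acetyl member. By those values the two barriers are too close to rank. In free energy, by the same corrections as above, they become 20.2 kcal/mol for the formyl member and 19.8 kcal/mol for the acetyl member, so there the two barriers are too close to rank.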